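The forecaster saw only the structures, the bonds that change, the level and the medium; the numbers of the calculation stayed hidden from it. What it had in front of it was this reaction: `C=C[C:9]#[N+:3][O-:4].CC(=O)[C:7]#[CH:5]>>C=C[c:9]1[n:3][o:4][c:7](C(C)=O)[cH:5]1`.

The step drawn here, read from left to right, is a 1,3-dipolar cycloaddition of a nitrile oxide to an alkyne. Partner A is `C=C[C:9]#[N+:3][O-:4]`, which bears N3, O4 and C9, and partner B is `[CH:5]#[C:7]C(C)=O`, which bears C5 and C7. Two bonds form, C9-C5 and O4-C7, and they close a five-membered ring that holds N3 and O4 side by side. C7 carries the acetyl group, C5 carries a hydrogen, and C9 carries the vinyl group. N3 stands between C9 and O4 in partner A.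

What barrier would the structures lead one to? The forecaster expected the vinyl group on C9 to delocalise the dipole and lift the barrier relative to a simple alkyl nitrile oxide. It expected the acetyl group to lower the acceptor level of the alkyne and pull the barrier back down.

Which contact would be the shorter? The forecaster reasoned that the acetyl group on C7 would polarise the alkyne and leave C5 as its electron-poor end. It mistook C9 for the nucleophilic end of the dipole, which in a nitrile oxide is the oxygen. On that premise, the interaction between C9 and C5 should be the dominant one. C9-C5 should therefore be the shorter, more developed contact at the saddle point, and O4-C7 should stand well beyond it.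

And where on the path would the saddle point lie? The forecaster reasoned that closing this ring would make the step strongly exothermic. It concluded that the saddle point should sit on the reactant side, with long partial bonds. It judged that the transition state would be early.

What does the saddle point look like once it is optimised? The calculation locates it with a single imaginary frequency of 418i cm-1. Between the two carbon ends, the optimised structure has C9-C5 measuring 2.15 Å at the transition state. The forecast of 2.20 Å for C9-C5 turned out 0.05 Å too long, which counts as a hit. At the oxygen end the same structure has O4-C7 measuring 2.48 Å. The forecast of 2.60 Å for O4-C7 turned out 0.12 Å too long, which counts as a hit. Against these contacts stand C9-C5 measuring 1.43 Å at the product end of the path and O4-C7 measuring 1.35 Å.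

The next question is what that structure costs. Energies are given in electronic energy at ωB97M-V/def2-TZVP//B3LYP-D3(BJ)/def2-SVP in the gas phase and a barrier is counted from the separated molecules, unless something else is named. Distortion of the two partners comes in here: the electronic distortion energy of partner B at B3LYP-D3(BJ)/def2-SVP in the gas phase, 4.9 kcal/mol, is smaller than that of partner A, 15.1 kcal/mol. With their interaction included, the 15.1 kcal/mol of electronic energy to distort partner A, the 4.9 kcal/mol of electronic energy to distort partner B and the electronic interaction energy of -12.2 kcal/mol between them add up to the barrier of 7.8 kcal/mol in electronic energy above the separated molecules at B3LYP-D3(BJ)/def2-SVP in the gas phase.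

How high, then, is the barrier across the levels tried? With the saddle point and the minima on both sides kept as optimised at B3LYP-D3(BJ)/def2-SVP, the barrier in electronic energy above the separated molecules in the gas phase comes to 7.8 kcal/mol at B3LYP-D3(BJ)/def2-SVP, 6.4 kcal/mol at B3LYP-D3(BJ)/6-31G(d), 15.3 kcal/mol at M06-2X/def2-TZVP, 7.9 kcal/mol at PBE0-D3(BJ)/def2-SVP and 12.8 kcal/mol at ωB97M-V/def2-TZVP. The blind forecast of 11.5 kcal/mol for the barrier in electronic energy above the separated molecules at ωB97M-V/def2-TZVP//B3LYP-D3(BJ)/def2-SVP in the gas phase turned out 1.3 kcal/mol too low, which counts as a hit. The whole step comes with a reaction energy of -88.0 kcal/mol at ωB97M-V/def2-TZVP//B3LYP-D3(BJ)/def2-SVP in the gas phase, in electronic energy, between the separate, relaxed molecules of the two sides.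

What do the frontier orbitals and the charges say about the two partners? The charges are IAO charges and the bond orders are of Wiberg's kind, in the IAO basis, at B3LYP-D3(BJ)/def2-SVP. On its own, partner A has the HOMO of partner A at -6.8 eV at B3LYP-D3(BJ)/def2-SVP and the LUMO of partner A at -1.6 eV at B3LYP-D3(BJ)/def2-SVP. Partner B has the HOMO of partner B at -7.4 eV at B3LYP-D3(BJ)/def2-SVP and the LUMO of partner B at -1.8 eV at B3LYP-D3(BJ)/def2-SVP. Between the two, the gap from the HOMO of partner A to the LUMO of partner B at B3LYP-D3(BJ)/def2-SVP, 5.0 eV, is smaller than the gap from the HOMO of partner B to the LUMO of partner A at B3LYP-D3(BJ)/def2-SVP, 5.8 eV. Charge moves between them: partner A has given up 0.05 e of charge at the transition state, and partner B has taken up 0.05 e of charge at the transition state.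

How far have the bonds come at the saddle point, and in what sequence? Along the path the bonds change in one stage. Along the path C9-C5 changes before O4-C7. The forming bonds carry a bond order of 0.29 for C9-C5 at the transition state and a bond order of 0.15 for O4-C7. Among the bonds already present in the partners, the calculation has a bond order of 1.45 for N3-O4, a bond order of 2.06 for C9-N3 and a bond order of 2.58 for C5-C7. Of the stretching of the two forming bonds in the imaginary mode, C9-C5 makes up 78%, and of the stretching of the two forming bonds in the imaginary mode, O4-C7 makes up 22%. C9-C5 has covered 23% of the way to its product bond order at the transition state, and O4-C7 has covered 13% of the way to its product bond order. The two forming bonds have made 18% of their change in bond order on average. The blind forecast that the transition state would be early holds: the saddle point is early.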